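`CS[c:1]1o[cH:4][cH:5][cH:6]1.FC(F)C[CH:9]=[O:7]`

Look first at what sits on the reacting atoms. C1 of the five-membered ring carries a methylthio group and is bonded to the ring oxygen. C4, bonded to that same oxygen, carries a hydrogen. On the other partner, C9 is the aldehyde carbon, double-bonded to O7, and it carries a difluoroethyl chain. Here is the step as drawn: `CS[c:1]1o[cH:4][cH:5][cH:6]1.FC(F)C[CH:9]=[O:7]>>CS[C@@:1]12O[C@@H:4]([CH:5]=[CH:6]1)[C@H:9](CC(F)F)[O:7]2`. Which bonds have to form? C4-C9 and C1-O7. C9-O7 drops to a single bond, and C5-C6 rises to a double bond. The step drawn here, read from left to right, is a hetero-Diels-Alder reaction of a diene with a heterodienophile. On this exo path, the reacting atoms of the transition state form a ring of six.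

What barrier would you expect from the structures alone? The forecaster reasoned that the methylthio group would make the ring a better nucleophilic partner. The fluorines should make C9 a better electrophile, and both effects should lower the barrier. The forecaster argued that the strong carbonyl pi bond would still resist. The ring would also have to give up its stabilization. And the energy of the whole step? Two sigma bonds in place of two pi bonds should be a gain. The forecaster judged that the ring's loss and the bridged framework would eat into that gain. C1 bearing two oxygens and a sulfur should help the product, and the step was expected to end downhill.

Now to the calculation. The setting, unless another is named: electronic energy, ωB97M-V/def2-TZVP//B3LYP-D3(BJ)/def2-SVP, the gas phase, with a barrier measured from the separated molecules. The calculation arrives at a barrier that comes to 18.7 kcal/mol above the separated molecules, in electronic energy at ωB97M-V/def2-TZVP//B3LYP-D3(BJ)/def2-SVP in the gas phase. The blind forecast of 28.0 kcal/mol for the barrier in electronic energy above the separated molecules at ωB97M-V/def2-TZVP//B3LYP-D3(BJ)/def2-SVP in the gas phase turned out 9.3 kcal/mol too high.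

From where do you count? The two partners can also meet in a complex first. That second starting point yields a barrier that comes to 23.9 kcal/mol above the complex of the two partners, in electronic energy at ωB97M-V/def2-TZVP//B3LYP-D3(BJ)/def2-SVP in the gas phase. Now put the same question to the level of the geometries. Counted from the complex of the two partners the barrier in electronic energy at B3LYP-D3(BJ)/def2-SVP in the gas phase is 7.3 kcal/mol higher than counted from the separated molecules. The depth of the complex is no sharp number here: in a double-zeta basis close partners borrow each other's basis functions, and that lowers both the complex and the transition state by a few kcal/mol against the separated molecules.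

What happens if you keep the geometries and change the method? The barrier in electronic energy above the separated molecules in the gas phase, always with the saddle point and the minima on both sides as optimised at B3LYP-D3(BJ)/def2-SVP, comes to 16.1 kcal/mol at B3LYP-D3(BJ)/def2-SVP, 22.8 kcal/mol at B3LYP/6-31G(d), 20.3 kcal/mol at M06-2X/def2-TZVP, 12.9 kcal/mol at PBE0-D3(BJ)/def2-SVP and 18.7 kcal/mol at ωB97M-V/def2-TZVP. Measure each against the level of the geometries. Take the first case: in electronic energy in the gas phase, the change from B3LYP-D3(BJ)/def2-SVP to B3LYP/6-31G(d)//B3LYP-D3(BJ)/def2-SVP raises the barrier, counted from the separated molecules, by 6.7 kcal/mol. Next, in electronic energy in the gas phase, the change from B3LYP-D3(BJ)/def2-SVP to M06-2X/def2-TZVP//B3LYP-D3(BJ)/def2-SVP raises the barrier, counted from the separated molecules, by 4.2 kcal/mol. Finally, in electronic energy in the gas phase, the change from B3LYP-D3(BJ)/def2-SVP to PBE0-D3(BJ)/def2-SVP//B3LYP-D3(BJ)/def2-SVP lowers the barrier, counted from the separated molecules, by 3.2 kcal/mol.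

Last, surround the molecules with a continuum. The barrier, counted from the separated molecules, moves by 0.4 kcal/mol on the way from the gas phase into a conductor-like polarizable continuum model of toluene, at B3LYP-D3(BJ)/def2-SVP, in electronic energy: the two values count as about the same. With the second model of that solvent, the barrier, counted from the separated molecules, moves by 0.7 kcal/mol on the way from the gas phase into the SMD (solvation model based on density) continuum model of toluene, at B3LYP-D3(BJ)/def2-SVP, in electronic energy: the two values count as about the same. Turning to another solvent, the barrier, counted from the separated molecules, moves by 0.8 kcal/mol on the way from the gas phase into a conductor-like polarizable continuum model of acetonitrile, at B3LYP-D3(BJ)/def2-SVP, in electronic energy: the two values count as about the same. There, with its second model, the barrier, counted from the separated molecules, moves by 0.9 kcal/mol on the way from the gas phase into the SMD (solvation model based on density) continuum model of acetonitrile, at B3LYP-D3(BJ)/def2-SVP, in electronic energy: the two values count as about the same.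

Where does the step lead? The blind forecast of -8.0 kcal/mol for the reaction energy in electronic energy between the separate, relaxed molecules of the two sides at ωB97M-V/def2-TZVP//B3LYP-D3(BJ)/def2-SVP in the gas phase turned out 5.9 kcal/mol too low. The two sides have a reaction energy of -2.1 kcal/mol between the separate, relaxed molecules of the two sides, in electronic energy at ωB97M-V/def2-TZVP//B3LYP-D3(BJ)/def2-SVP in the gas phase. The path itself has a reaction energy of 3.2 kcal/mol between the minima at the two ends of the path, in electronic energy at ωB97M-V/def2-TZVP//B3LYP-D3(BJ)/def2-SVP in the gas phase.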